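`CC[CH:2]=[N+:3]=[N-:6].C/[N:4]=[CH:7]/CCC#N`

Five atoms make up the ring in which the bonds change: C2, N3, N6, N4 and C7. They come from two partners, and the reaction as drawn is `CC[CH:2]=[N+:3]=[N-:6].C/[N:4]=[CH:7]/CCC#N>>CC[C@H:2]1[N:3]=[N:6][N:4](C)[C@@H:7]1CCC#N`.

As drawn, from left to right, this step is a 1,3-dipolar cycloaddition of a diazo compound to an imine.

One partner, `CC[CH:2]=[N+:3]=[N-:6]`, holds three of the ring atoms in a chain. C2 carries an ethyl group and one hydrogen and is doubly bonded to N3, which bears the formal positive charge. N3 is doubly bonded to the terminal N6, which bears the formal negative charge. The other partner, `C/[N:4]=[CH:7]/CCC#N`, brings the remaining two atoms. N4 carries a methyl group and is doubly bonded to C7, and C7 carries one hydrogen and a chain of two methylene units that ends in the cyano group.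

Two bonds form, C2-C7 and N6-N4, and they close the ring. As drawn, C2-N3 drops to a single bond and C7-N4 drops to a single bond. The product `CC[C@H:2]1[N:3]=[N:6][N:4](C)[C@@H:7]1CCC#N` is drawn with a double bond between N3 and N6 and with no formal charges. In it, C2 bears the ethyl group, C7 bears the chain with the cyano group, and N4 bears the methyl group and is bonded to both N6 and C7. The ethyl group, the methyl group and the cyano group all stand outside the ring.

Now to the path from one drawing to the other. In what comes, energies are given in electronic energy at B3LYP-D3(BJ)/def2-SVP in the gas phase and a barrier is counted from the complex of the two partners, unless something else is named. Also, by bond order is meant the Wiberg bond order in the IAO basis.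

How long are C2-C7 and N6-N4 at a point on the climb? Once 27% of the stretch of the path in which the bonds change lies behind, the electronic energy at B3LYP-D3(BJ)/def2-SVP in the gas phase has come to 15.4 kcal/mol above the complex of the two partners; C2-C7 measures 2.28 Å (bond order 0.22), N6-N4 measures 2.40 Å (0.13).

Where on this stretch does the transition state lie? The transition state lies at 41% of the stretch of the path in which the bonds change.

How high does it stand? The climb to it comes out as an 18.2 kcal/mol barrier in electronic energy above the complex of the two partners at B3LYP-D3(BJ)/def2-SVP in the gas phase. Beside it stands a 19.4 kcal/mol barrier in electronic energy above the complex of the two partners at ωB97M-V/def2-TZVP//B3LYP-D3(BJ)/def2-SVP in the gas phase.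

Is this transition state early or late? Judged by how far the bond changes have come at the transition state, 35% on average (under 40% early, over 60% late), the transition state is early; the per cent of the stretch says where it lies on the way, which is another measure. The path has a single stage.

What do C2-C7 and N6-N4 measure near the close of the stretch? Once 99% of the stretch of the path in which the bonds change lies behind, the electronic energy at B3LYP-D3(BJ)/def2-SVP in the gas phase has come to 16.1 kcal/mol below the complex of the two partners; C2-C7 measures 1.56 Å (bond order 0.96), N6-N4 measures 1.46 Å (1.02).

The point at 99% of that stretch is not the path's end: its energy stands 6.7 kcal/mol above the minimum at the product end of the path. The calculation gives a -22.8 kcal/mol reaction energy in electronic energy between the minima at the two ends of the path at B3LYP-D3(BJ)/def2-SVP in the gas phase.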